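Question: how high is the barrier of this step at each level of theory, with all levels taken on the same optimised structures?

The reacting ring of `C[c:3]1nc[cH:6][n:9][n:2]1` is a six-membered ring with three nitrogen atoms, two of which, N2 and N9, stand side by side. C3 bears the methyl group and lies between N2 and the third ring nitrogen. C6 bears a hydrogen and is bonded to N9. In `[CH:8]#[C:7]Cc1ccccc1F` the triple bond joins C7 and C8. C8 is the terminal carbon and bears a hydrogen, while C7 bears a methylene group leading to a benzene ring, with a fluorine on the ring carbon next to the point of attachment.

The step as drawn is `C[c:3]1nc[cH:6][n:9][n:2]1.Fc1ccccc1C[C:7]#[CH:8]>>C[c:3]1nc[cH:6][c:7](Cc2ccccc2F)[cH:8]1.[N:9]#[N:2]`. C3-C8 and C6-C7 form, and C3-N2 and N9-C6 break. The methyl-bearing C3 thus meets the hydrogen-bearing C8, and the hydrogen-bearing C6 meets C7 with its methylene group. N2 and N9 leave as `N#N`, and the new six-membered ring of `C[c:3]1[cH:8][c:7](Cc2ccccc2F)[cH:6]cn1` holds one nitrogen atom. The methyl group stays on C3, and the methylene group stays on C7.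

The saddle point and the minima on both sides were optimised at B3LYP-D3(BJ)/def2-SVP in gas phase, and every other level here is a single point on those geometries. The step drawn here, read from left to right, is a Diels-Alder reaction of a triazine or pyridazine with an alkyne in which dinitrogen leaves in the same kinetic step. From the saddle point the path followed at this level leads down to the aromatic ring and dinitrogen; at the bicyclic adduct's geometry, far below the saddle point, it crosses a nearly flat shelf, falling only a little, without stopping at a minimum: on this path cycloaddition and loss of dinitrogen are one step.

Two questions are open. What does each level give for the barrier of this saddle point? How far does each number lie from the one at the geometry's own level?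

Unless something else is named, an energy here is an electronic energy at B3LYP-D3(BJ)/def2-SVP in the gas phase and a barrier is counted from the complex of the two partners. The geometry's own level gives a barrier that comes to 28.4 kcal/mol in electronic energy above the complex of the two partners at B3LYP-D3(BJ)/def2-SVP in the gas phase. The series of single points opens with a barrier that comes to 29.5 kcal/mol in electronic energy above the complex of the two partners at B3LYP-D3(BJ)/def2-TZVP//B3LYP-D3(BJ)/def2-SVP in the gas phase. Next stands a barrier that comes to 24.6 kcal/mol in electronic energy above the complex of the two partners at PBE0-D3(BJ)/def2-SVP//B3LYP-D3(BJ)/def2-SVP in the gas phase. The same saddle point then carries a barrier that comes to 25.1 kcal/mol in electronic energy above the complex of the two partners at PBE0-D3(BJ)/def2-TZVP//B3LYP-D3(BJ)/def2-SVP in the gas phase. The series closes with a barrier that comes to 29.8 kcal/mol in electronic energy above the complex of the two partners at ωB97M-V/def2-TZVP//B3LYP-D3(BJ)/def2-SVP in the gas phase.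

How far apart do the two ends of the path lie? The starting entry is a reaction energy that comes to -91.2 kcal/mol in electronic energy between the minima at the two ends of the path at B3LYP-D3(BJ)/def2-SVP in the gas phase. The single points then add a reaction energy that comes to -91.8 kcal/mol in electronic energy between the minima at the two ends of the path at B3LYP-D3(BJ)/def2-TZVP//B3LYP-D3(BJ)/def2-SVP in the gas phase and a reaction energy that comes to -93.1 kcal/mol in electronic energy between the minima at the two ends of the path at PBE0-D3(BJ)/def2-SVP//B3LYP-D3(BJ)/def2-SVP in the gas phase. The series goes on with a reaction energy that comes to -93.1 kcal/mol in electronic energy between the minima at the two ends of the path at PBE0-D3(BJ)/def2-TZVP//B3LYP-D3(BJ)/def2-SVP in the gas phase and closes with a reaction energy that comes to -94.3 kcal/mol in electronic energy between the minima at the two ends of the path at ωB97M-V/def2-TZVP//B3LYP-D3(BJ)/def2-SVP in the gas phase.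

Now the shifts against the geometry's own level, in the same order of levels. From B3LYP-D3(BJ)/def2-SVP to B3LYP-D3(BJ)/def2-TZVP//B3LYP-D3(BJ)/def2-SVP the barrier, counted from the complex of the two partners, rises by 1.1 kcal/mol; both barriers are in electronic energy in the gas phase. Next, from B3LYP-D3(BJ)/def2-SVP to PBE0-D3(BJ)/def2-SVP//B3LYP-D3(BJ)/def2-SVP the barrier, counted from the complex of the two partners, falls by 3.8 kcal/mol; both barriers are in electronic energy in the gas phase. For the third single point, from B3LYP-D3(BJ)/def2-SVP to PBE0-D3(BJ)/def2-TZVP//B3LYP-D3(BJ)/def2-SVP the barrier, counted from the complex of the two partners, falls by 3.3 kcal/mol; both barriers are in electronic energy in the gas phase. For the last one, from B3LYP-D3(BJ)/def2-SVP to ωB97M-V/def2-TZVP//B3LYP-D3(BJ)/def2-SVP the barrier, counted from the complex of the two partners, rises by 1.4 kcal/mol; both barriers are in electronic energy in the gas phase.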